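`C1(CCN(C(=O)C)CC1)c1c[c:2]c(N(C[CH:5]=[CH2:9])C(c2ncc(C#N)[nH]2)=O)c(C2=CNCCC2)c1`

Look at two bonds in this step, C9-C2 and C9-C5: `C1(CCN(C(=O)C)CC1)c1c[c:2]c(N(C[CH:5]=[CH2:9])C(c2ncc(C#N)[nH]2)=O)c(C2=CNCCC2)c1>>C1CN(C(C)=O)CCC1c1c[c:2]2[CH2:9][CH:5]CN(C(=O)c3ncc([nH]3)C#N)c2c(c1)C1=CNCCC1`. C9-C2 forms, and no bond is drawn as breaking. C9-C5 turns into a single bond. The drawing shows a six-membered ring closure by an aryl radical on an allyl group.

What stands on the reacting atoms? C2 is the aromatic ring carbon with the open valence. One of its neighbours in the ring carries a hydrogen, and the other carries the amide nitrogen. That nitrogen bears the allyl group and a carbonyl group, and the carbonyl group links on to an imidazole ring with a cyano group. C9 is the terminal methylene of the allyl group, and C5 is its inner carbon, with one hydrogen. In the product, the open valence stands on C5, and C9 is a ring methylene bonded to C2.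

Now you have two questions for the transition state. How close are C9 and C2 there? The optimised structures have C9-C2 at 2.35 Å at the saddle point and C9-C2 measuring 1.51 Å in the path's last minimum. And what about the allyl double bond? Here you read C9-C5 measuring 1.32 Å at the path's reactant end, C9-C5 measuring 1.34 Å at the saddle and C9-C5 measuring 1.49 Å at the product end.

On to the energies, and a word on what they mean: gas-phase electronic energy is meant, measured from the reactant-side minimum. The source of both energies and geometries is OrbMol v2, which is a neural network potential. How high is the climb? The calculation finds a barrier of 3.9 kcal/mol. And where does the step finish? You are looking at a -40.6 kcal/mol reaction energy, from start to end of the path. The path started from one starting conformer. The potential mimics ωB97M-V with def2-TZVPD.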